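I start with what is drawn. The reactant is `F/[CH:4]=[CH:8]/[CH2:5][O:3][CH:2]=[CH2:6]`. A fluorine sits on C4. C4 is doubly bonded to C8, and C8 carries the methylene C5. C5 hangs on the ether oxygen O3. On the other side of O3 stands a vinyl group, C2 doubly bonded to the terminal methylene C6. So I have two double bonds joined through an oxygen and one saturated carbon.

Now the product, `F[C@H:4]([CH2:6][CH:2]=[O:3])[CH:8]=[CH2:5]`. I compare atom by atom. C6-C4 forms. O3-C5 breaks. C2-O3 rises to a double bond, which gives the aldehyde. C5-C8 rises to a double bond, which gives the new vinyl end. C6-C2 drops to a single bond. C8-C4 drops to a single bond. The fluorine stays on C4, and C4 becomes a stereocentre with four different neighbours.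

I count the reacting atoms: C4, C8, C5, O3, C2, C6. At the saddle point they form a ring of six atoms, and the calculation finds it as a boat. The saddle point and the minima on both sides were optimised at B3LYP-D3(BJ)/def2-SVP. Every other level is a single point on those geometries.

What do I want to know? How high is the barrier? And how far does that number differ when the level is changed? I fix the convention before any energy: what follows is electronic energy at B3LYP-D3(BJ)/def2-SVP in the gas phase wherever nothing else is named, with each barrier counted from the reactant at its lowest located minimum.

I take the shifts one level at a time. I begin with the same basis set: set against B3LYP-D3(BJ)/def2-SVP, B3LYP/def2-SVP//B3LYP-D3(BJ)/def2-SVP raises the barrier, counted from the reactant at its lowest located minimum, by 2.5 kcal/mol, both in electronic energy in the gas phase. I keep that basis set and turn to the next name: set against B3LYP-D3(BJ)/def2-SVP, PBE0-D3(BJ)/def2-SVP//B3LYP-D3(BJ)/def2-SVP raises the barrier, counted from the reactant at its lowest located minimum, by 3.3 kcal/mol, both in electronic energy in the gas phase. One further level stands on this basis set: set against B3LYP-D3(BJ)/def2-SVP, ωB97X-D/def2-SVP//B3LYP-D3(BJ)/def2-SVP raises the barrier, counted from the reactant at its lowest located minimum, by 7.1 kcal/mol, both in electronic energy in the gas phase.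

Now the other basis set. Set against B3LYP-D3(BJ)/def2-SVP, B3LYP-D3(BJ)/def2-TZVP//B3LYP-D3(BJ)/def2-SVP lowers the barrier, counted from the reactant at its lowest located minimum, by 1.7 kcal/mol, both in electronic energy in the gas phase. Then the remaining level: set against B3LYP-D3(BJ)/def2-SVP, M06-2X/def2-TZVP//B3LYP-D3(BJ)/def2-SVP raises the barrier, counted from the reactant at its lowest located minimum, by 7.2 kcal/mol, both in electronic energy in the gas phase.

Those were differences. Now I want the barriers themselves. On the geometries optimised at B3LYP-D3(BJ)/def2-SVP, the saddle point's and those of the minima on both sides, the barrier in electronic energy above the reactant at its lowest located minimum in the gas phase comes to 31.8 kcal/mol at B3LYP-D3(BJ)/def2-SVP, 34.3 kcal/mol at B3LYP/def2-SVP, 30.0 kcal/mol at B3LYP-D3(BJ)/def2-TZVP, 39.0 kcal/mol at M06-2X/def2-TZVP, 35.1 kcal/mol at PBE0-D3(BJ)/def2-SVP and 38.8 kcal/mol at ωB97X-D/def2-SVP.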